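`N#Cc1ccc([N:9]=[N+:5]=[N-:6])cc1.C1CC1[C:4]#[CH:1]`

How does the barrier of this azide and alkyne cycloaddition respond when the 4-cyanophenyl group on N9 becomes a pentafluorophenyl group?

Let's begin with the drawing, as you would at your desk: `N#Cc1ccc([N:9]=[N+:5]=[N-:6])cc1.C1CC1[C:4]#[CH:1]>>N#Cc1ccc(-[n:9]2[n:5][n:6][cH:1][c:4]2C2CC2)cc1`. The azide nitrogen N9 carries the aryl ring, and N6 is the terminal nitrogen of the azide. On the alkyne `[CH:1]#[C:4]C1CC1`, C4 carries the cyclopropyl group and C1 carries a hydrogen. In the product, N9 is bonded to C4 and N6 to C1, which closes a five-membered ring. The aryl ring of the first member has its cyano group para to N9. The second azide, `[N-]=[N+]=Nc1c(F)c(F)c(F)c(F)c1F`, has a fluorine at every free ring position, both ortho positions included. So the change stands directly on an atom that gains a bond, and the alkyne stays the same.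

Now for what one might reason from these structures alone. The forecaster reasoned that the cyclopropyl group would act as a mild donor, so that the azide would be the acceptor. It expected anything that made the azide more electrophilic to lower the barrier. It argued that the cyano group would conjugate strongly with the azide and stabilize its ground state. The forecaster thought that the five fluorines would withdraw mainly inductively. It expected the ortho fluorines to weaken conjugation with the ring. It reasoned that such an azide should need less distortion to reach the bent geometry of the transition state. The forecaster concluded that the pentafluorophenyl azide would have the lower barrier. It also guessed a figure for the gap between the two barriers.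

Before any energies, one convention: unless the sentence names something else, read every energy as electronic energy at ωB97M-V/def2-TZVP on geometries from B3LYP-D3(BJ)/def2-SVP in the gas phase and every barrier as measured from the separated molecules. On the direction of the change, the blind forecast that the pentafluorophenyl member would have the lower barrier holds: the barrier in electronic energy above the separated molecules at ωB97M-V/def2-TZVP//B3LYP-D3(BJ)/def2-SVP in the gas phase for the 4-cyanophenyl member, 18.8 kcal/mol, is higher than that for the pentafluorophenyl member, 16.6 kcal/mol. The blind forecast of 2.0 kcal/mol for the gap by which the pentafluorophenyl member would lie below the other, both barriers taken in electronic energy above the separated molecules at ωB97M-V/def2-TZVP//B3LYP-D3(BJ)/def2-SVP in the gas phase, came out 0.2 kcal/mol too small, which counts as a hit. In the calculation, the barrier in electronic energy above the separated molecules at ωB97M-V/def2-TZVP//B3LYP-D3(BJ)/def2-SVP in the gas phase of the pentafluorophenyl member lies 2.2 kcal/mol below that of the 4-cyanophenyl member.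

Next, let's look at each transition state, which has a ring of five reacting atoms. The changed group stands on N9. The bond to look at then is N9-C4, the new bond at that atom. N9-C4 at the transition state of the 4-cyanophenyl member, 2.34 Å, is longer than that bond at the transition state of the pentafluorophenyl member, 2.30 Å. The other new bond is N6-C1, at the terminal nitrogen. Within the 4-cyanophenyl member, N9-C4 at the transition state of the 4-cyanophenyl member, 2.34 Å, is longer than N6-C1, 2.06 Å. Turning to the pentafluorophenyl member, N6-C1 at the transition state of the pentafluorophenyl member, 2.08 Å, is shorter than N9-C4, 2.30 Å.

You will also want to know how far the bonds have changed, and here bond orders are Wiberg bond orders in the IAO basis, at B3LYP-D3(BJ)/def2-SVP. The two members are about the same in the N6-C1 distance, the mean share of their change in bond order that the two forming bonds have made and the synchronicity, all at the transition state. As for the position along the path, the transition state is early in both members.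

Now to where the step ends, at the two products. The reaction energy in electronic energy between the separate, relaxed molecules of the two sides at ωB97M-V/def2-TZVP//B3LYP-D3(BJ)/def2-SVP in the gas phase for the pentafluorophenyl member, -72.2 kcal/mol, is lower than that for the 4-cyanophenyl member, -70.7 kcal/mol.

Finally, you can compare the same pair of barriers from the method that supplied the geometries: the barrier in electronic energy above the separated molecules at B3LYP-D3(BJ)/def2-SVP in the gas phase for the pentafluorophenyl member, 10.4 kcal/mol, is lower than that for the 4-cyanophenyl member, 12.5 kcal/mol.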